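Student: how do I tell, from the structures alone, how high the barrier of this shift is and where its transition state lies?

Here is the problem as it is set. Take the step `C=[C:6]=[C:7](C)[C:9](N)(N)[C:2](N)=O>>C=[C:6]([C:2](N)=O)[C:7](C)=[C:9](N)N`, in which one molecule rearranges into one molecule. How high is the barrier, and where does the transition state lie between the two sides? On the convention: unless something else is named, an energy here is an electronic energy at B3LYP-D3/TZVP in the gas phase, and a barrier is counted from the reactant as the data set optimised it on its own. The energies are the RGD1 data set's own, at B3LYP-D3/TZVP; the set assigned the saddle point to this reaction with a trained classifier and reports no path followed from it at a DFT level; bond orders and charges are ours, at B3LYP-D3(BJ)/def2-SVP on the data set's geometries. The data set lists this step in the opposite direction: the side told here as the reactant is the one that it lists as the product, and the barrier told here is counted from the data set's own energies of the saddle point and of that side.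

Let us begin with the drawings. In the reactant, C9 is a saturated carbon that carries two amino groups, the carboxamide carbon C2 and the carbon C7. C7 bears a methyl group and is double-bonded to C6, and C6 is double-bonded in turn to a methylene end. In the product, C2 stands on C6. Two bonds are exchanged: C2-C9 breaks, and C2-C6 forms. In the drawings C6-C7 drops to a single bond, and C9-C7 rises to a double bond, so the two amino groups sit on an alkene carbon in the product. The reacting atoms C2, C6, C7 and C9 form a ring of four atoms at the saddle point, and the carboxamide group changes its place within one molecule.

How high is the climb? The forecaster reasoned that the two amino groups would stabilise positive charge on C9 as the bond to C2 stretches. It thought that the carbonyl oxygen could take up the matching negative charge, so that the barrier should be lowered against that of a plain alkyl shift. The forecaster argued also that a four-membered arrangement should be geometrically costly, and that the barrier should reflect both effects. The calculation gives a 57.7 kcal/mol barrier in electronic energy at B3LYP-D3/TZVP in the gas phase (above the reactant as the data set optimised it on its own). On the barrier: the blind forecast of 34.0 kcal/mol for the barrier in electronic energy at B3LYP-D3/TZVP in the gas phase (above the reactant as the data set optimised it on its own) lies 23.7 kcal/mol under the calculated value.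

The forecaster expected a considerable driving force, since it thought the product would profit from conjugation of the new diene with the carboxamide and the amino groups. For the balance of the two sides the calculation gives a -17.7 kcal/mol reaction energy in electronic energy at B3LYP-D3/TZVP in the gas phase (between the molecules of the two sides, each as the data set optimised it on its own). The way back then faces a 75.4 kcal/mol reverse barrier in electronic energy at B3LYP-D3/TZVP in the gas phase (above the product as the data set optimised it on its own).

Next, what does the four-membered ring look like at the saddle point? The forecaster reasoned that C9 would keep its grip on C2 because of its amino groups. It expected the breaking bond to be somewhat shorter than the forming one, because it thought C6 would only be beginning to bond. The calculated geometry has C2-C9 at 2.17 Å and C2-C6 at 2.02 Å at the transition state. The guess that the breaking bond would be shorter than the forming one did not hold. On the breaking bond: the forecast of 2.15 Å for C2-C9 is 0.02 Å shorter than the calculated value and counts as a hit. On the forming bond: the forecast of 2.25 Å for C2-C6 is 0.23 Å longer than the calculated value.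

Lengths alone do not place a transition state, so we turn to bond orders. A word on what these mean: bond orders are Wiberg bond orders in the IAO basis and charges are IAO charges, at B3LYP-D3(BJ)/def2-SVP on the data set's geometries. The calculation gives a C2-C9 bond order of 0.31 at the transition state and a C2-C6 bond order of 0.42. On each bond's share of its change: C2-C9 has made 66% of its change in bond order, and C2-C6 has made 45% of its change in bond order. The backbone of the ring shows a C6-C7 bond order of 1.68 and a C9-C7 bond order of 1.06. For the polar picture, the charges to look at are a charge of 0.29 e on C2 and a charge of 0.25 e on C9. On the average: the two forming and breaking bonds have made 55% of their change in bond order on average. On the position asked for: the transition state is central.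

Answer: a barrier of 57.7 kcal/mol in electronic energy at B3LYP-D3/TZVP in the gas phase (above the reactant as the data set optimised it on its own); a central transition state.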